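`C[S@@:7](=[O:6])[CH2:3][CH2:5]C=O`

Three bonds have to change in this step: H5-O6 forms, while H5-C5 and C3-S7 break. We write the whole thing on the board as `C[S@@:7](=[O:6])[CH2:3][CH2:5]C=O>>C[S:7][OH:6].O=C[CH:5]=[CH2:3]`. The step drawn here, read from left to right, is a sulfoxide syn elimination.

Let us read the reactant, `C[S@@:7](=[O:6])[CH2:3][CH2:5]C=O`, atom by atom. S7 carries a methyl group, C3 and O6, and O6 is drawn double-bonded to S7. C3 is a methylene carbon that joins S7 to C5. C5 carries H5, one further hydrogen and the aldehyde group.

On the right-hand side we find two molecules. One is `C[S:7][OH:6]`, in which the former H5 now sits on O6, O6 is singly bonded to S7, and the methyl group stays on S7. The other is `O=C[CH:5]=[CH2:3]`, which keeps the aldehyde group on C5. C5-C3 rises to a double bond. So H5 has to cross from C5 to O6, and S7 has to part from C3 and take O6 along.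

Our terms come next: energies are given in electronic energy at B3LYP-D3(BJ)/def2-SVP in the gas phase, unless something else is named, and a barrier is counted from the minimum at the reactant end of the path. In the same spirit, by bond order is meant the Wiberg bond order in the IAO basis.

Let us watch H5 between C5 and O6, and keep C3-S7 in view beside it. At 25% of the stretch of the path in which the bonds change the electronic energy at B3LYP-D3(BJ)/def2-SVP in the gas phase is 12.3 kcal/mol above the minimum at the reactant end of the path, with H5-O6 at 1.33 Å (bond order 0.35), H5-C5 at 1.32 Å (0.52), C3-S7 at 2.07 Å (0.71).

Where does the transition state lie? The transition state comes at 29% of the stretch of the path in which the bonds change. How high does the path stand there? The calculation gives a barrier in electronic energy above the minimum at the reactant end of the path at B3LYP-D3(BJ)/def2-SVP in the gas phase that comes to 13.7 kcal/mol. Beside it stands a barrier in electronic energy above the minimum at the reactant end of the path at ωB97M-V/def2-TZVP//B3LYP-D3(BJ)/def2-SVP in the gas phase that comes to 22.2 kcal/mol.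

The transition state has the s-cis shape: the oxygen of the non-reacting carbonyl group on C5 stands on the same side of its bond to C5 as the forming double bond C5-C3.

How far have the three changing bonds moved by the saddle point? The three forming and breaking bonds have made 46% of their change in bond order at the transition state, on average: by that measure (under 40% early, over 60% late) it is central; where it lies on the way, in per cent of the stretch, is another measure. Which has come further there, H5-C5 or C3-S7? H5-C5 is further along than C3-S7 at the transition state. And the two bonds to H5, how do they compare with each other at that point? H5-C5 and H5-O6 are about equally far along at the transition state.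

And do the bonds change together or one after the other? Along the path H5-O6 changes before C3-S7, and along the path H5-C5 changes before C3-S7. Along the path H5-C5 and H5-O6 change together. The path runs in one stage.

At what point in the stretch does each bond reach its midpoint? H5-C5 is half changed at 27% of the stretch of the path in which the bonds change, H5-O6 is half changed at 28% of that stretch, and C3-S7 is half changed at 50% of that stretch.

Now we turn to C3-S7 once more, and to the former H5 on O6. At 98% of the stretch of the path in which the bonds change the electronic energy at B3LYP-D3(BJ)/def2-SVP in the gas phase is 4.9 kcal/mol above the minimum at the reactant end of the path, with H5-O6 at 0.99 Å (bond order 0.80), H5-C5 at 2.00 Å (0.06), C3-S7 at 2.73 Å (0.17). For the step as drawn, the calculation finds a 4.0 kcal/mol reaction energy in electronic energy between the minima at the two ends of the path at B3LYP-D3(BJ)/def2-SVP in the gas phase. The def2-SVP basis is too small for the bonds of oxidised sulfur. This step's reaction energy is better taken from ωB97M-V/def2-TZVP, which on the same geometries gives +14.5 kcal/mol.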